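`CC[C:2]1=[CH:4][C@H:7]([B:8](OC)OC)[CH:1]=[CH:6]1`

A: In the drawing, B8 sits on C7, and C7 also carries a hydrogen. Boron carries two methoxy groups. C7 has C4 and C1 as its ring neighbours, and the ethyl group sits on C2. The ring has five atoms. The step as drawn is `CC[C:2]1=[CH:4][C@H:7]([B:8](OC)OC)[CH:1]=[CH:6]1>>CC[C:2]1=[CH:6][C@@H:1]([B:8](OC)OC)[CH:7]=[CH:4]1`.

B: Which bonds change?

A: B8-C1 forms and B8-C7 breaks. In the ring, C7-C4 rises to a double bond and C6-C2 rises to a double bond, while C1-C6 drops to a single bond and C2-C4 drops to a single bond. The step drawn here, read from left to right, is a [1,5]-sigmatropic shift of a boryl group around a cyclopentadiene ring. The two sides of this step are mirror images of one molecule, which a drawing without stereo marks does not show: the step is degenerate.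

B: What would one expect from these structures alone?

A: The forecaster reasoned that the two ends were the same ring and differed only in the configuration at the boron-bearing carbon. It concluded that the transition state should sit midway between them. The forecaster pictured the empty p orbital on boron overlapping C7 and C1 at once. It expected two partial bonds of similar length, with both bond changes running together. It reasoned that this was one motion through one saddle point, with a single stage along the path.

B: And the height of the barrier?

A: The forecaster reasoned that the methoxy groups would donate lone-pair density into the empty boron orbital. It expected that to raise the barrier, while the ease of the shift should hold it in check.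

B: Take the path from the reactant end. Which atoms do we watch?

A: Boron and its two ring carbons. What follows is electronic energy at B3LYP-D3(BJ)/def2-SVP in the gas phase wherever nothing else is named, with each barrier counted from the minimum at the reactant end of the path. The bond orders are of Wiberg's kind, in the IAO basis. On the bonds to boron, at 2% of the stretch of the path in which the bonds change the electronic energy at B3LYP-D3(BJ)/def2-SVP in the gas phase is 2.3 kcal/mol above the minimum at the reactant end of the path, with B8-C1 at 2.30 Å (bond order 0.10), B8-C7 at 1.61 Å (0.84).

B: Where does the transition state lie?

A: The transition state comes at 50% of the stretch of the path in which the bonds change. The blind forecast that the transition state would be central holds: judged by how far the bond changes have come at the transition state, 50% on average (under 40% early, over 60% late), the transition state is central; the per cent of the stretch says where it lies on the way, which is another measure. Back at B8, at 50% of the stretch of the path in which the bonds change the electronic energy at B3LYP-D3(BJ)/def2-SVP in the gas phase is 13.6 kcal/mol above the minimum at the reactant end of the path, with B8-C1 at 1.80 Å (bond order 0.50), B8-C7 at 1.81 Å (0.49). At 50% of that stretch the path is not yet at its end: the energy there lies 13.6 kcal/mol above the minimum at the product end of the path. The calculation gives a 0.0 kcal/mol reaction energy in electronic energy between the minima at the two ends of the path at B3LYP-D3(BJ)/def2-SVP in the gas phase.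

B: How high is the barrier?

A: The saddle point comes out with a barrier of 14.4 kcal/mol in electronic energy above the minimum at the reactant end of the path at ωB97M-V/def2-TZVP//B3LYP-D3(BJ)/def2-SVP in the gas phase. Beside it stands a barrier of 13.6 kcal/mol in electronic energy above the minimum at the reactant end of the path at B3LYP-D3(BJ)/def2-SVP in the gas phase. The blind forecast of 20.0 kcal/mol for the barrier in electronic energy above the minimum at the reactant end of the path at B3LYP-D3(BJ)/def2-SVP in the gas phase was 6.4 kcal/mol too high.

B: What of B8-C1 and B8-C7 along the stretch?

A: B8-C1 reaches half of its change at 48% of the stretch of the path in which the bonds change, and B8-C7 reaches half of its change at 52% of that stretch. Concerning their sequence, the blind forecast that the two bonds would change together along the path is left without a verdict here. On the shape of the path, the forecast that the path would run in one stage holds: the path has a single stage.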